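`[N-:5]=[N+:6]=[O:4].CNC(=O)[CH:9]=[CH2:8]>>CNC(=O)[C@@H:9]1[N:5]=[N:6][O:4][CH2:8]1`

`[N-:5]=[N+:6]=[O:4].CC(C)(C)[CH:9]=[CH2:8]>>CC(C)(C)[C@H:9]1[N:5]=[N:6][O:4][CH2:8]1`

As drawn, from left to right, either reaction is a 1,3-dipolar cycloaddition of nitrous oxide to an alkene.

The single change between the two structures is the group on C9: a methylcarbamoyl group in the methylcarbamoyl member, a tert-butyl group in the tert-butyl member. In the methylcarbamoyl member, the group is an amide, with its carbonyl carbon bound to C9 and its nitrogen carrying one methyl group; in the tert-butyl member, a carbon bearing three methyl groups is bound to C9. Nitrous oxide is a chain of three atoms, N5, N6 and O4, with the negative formal charge on N5 and the positive one on N6. Each alkene has a terminal methylene carbon, C8, double-bonded to C9. Two bonds form, O4-C8 and N5-C9, and none breaks as drawn; O4-N6 and C8-C9 each drop to a single bond. The changed group therefore stands on an atom that gains a bond. Each product is a five-membered ring of C8, C9, N5, N6 and O4, with a double bond between N5 and N6 and with C9 as a stereocentre.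

The energies in both media rest on the geometries optimised in the gas phase; the kind of energy and the level stay the same throughout: electronic energy, at B3LYP-D3(BJ)/def2-SVP; two barriers that lie 1.0 kcal/mol or less apart count as too close to call; the two barriers have the same kind of zero: the separated molecules.

In the gas phase the calculation gives 22.3 kcal/mol for the methylcarbamoyl member and 23.6 kcal/mol for the tert-butyl member; between the two lies a gap of 1.3 kcal/mol, the methylcarbamoyl member being the lower.

In a conductor-like polarizable continuum model of acetonitrile the barrier is 23.7 kcal/mol for the methylcarbamoyl member and 23.8 kcal/mol for the tert-butyl member: the two lie 0.1 kcal/mol apart, too close to call.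

The change from the gas phase to the conductor-like model of acetonitrile moves the methylcarbamoyl member's barrier by +1.4 kcal/mol and the tert-butyl member's by +0.2 kcal/mol; the gap between the two, counted as the tert-butyl member's barrier less the methylcarbamoyl member's, changes from +1.3 kcal/mol to +0.1 kcal/mol, by 1.2 kcal/mol.

Over 214 counted pairs, made of 201 reactions of this class, a barrier's move has a median size of 0.4 kcal/mol, a gap's move one of 0.5 kcal/mol, and eight of ten gaps move by no more than 1.0 kcal/mol; counted over the 120 pairs whose gap is called in the gas phase: the same order in the conductor-like model of acetonitrile in 108, the other order in none, too close to call in 12; the count takes in this pair too.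

For a further pair of this class, the gap in the gas phase carries over to the conductor-like model of acetonitrile as it is, within 1.0 kcal/mol in eight cases of ten; a barrier by itself moves by 0.4 kcal/mol in the median, no further than a gap (0.5 kcal/mol); none of these numbers says how accurate the continuum model is.

Worked on this pair: a move of 1.2 kcal/mol, beyond the allowance of 1.0 kcal/mol; the pair's order, called in the gas phase, comes too close to call in the conductor-like model of acetonitrile.

How often such an estimate holds was counted on some computed cases of the class; for further cases it may hold less often.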